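`c1(N(C)C)ccc2c(c1)n[c:4]([c:7]([cH:6]2)-[c:10]1[cH:1]ccc[c:5]1[Cl:2])[NH2:9]`

We begin with the chlorophenyl ring, which hangs from C7 of the quinoline and swings about the single bond C10-C7. Here is the whole molecule on the board, with its amino group on C4 and a dimethylamino group out on the benzo ring: `c1(N(C)C)ccc2c(c1)n[c:4]([c:7]([cH:6]2)-[c:10]1[cH:1]ccc[c:5]1[Cl:2])[NH2:9]`

What happens here is a biaryl-type turn through the plane. Of the four atoms beside the axis, C1 bears a hydrogen, C5 bears a chlorine, C6 bears a hydrogen and C4 bears an amino group. Both energies and geometries rest on OrbMol v2, a neural network potential.

The forecaster had only the drawing and the motion to work from. It reasoned that chlorine and the amino group each pushed against the opposite ring, and that weak conjugation across the bond could not hold the rings in one plane, so it placed the start well away from coplanarity. It also allowed that an amino hydrogen might lean towards the chlorine or the phenyl face for a little extra stabilisation. It saw that the flat form avoided direct contact between chlorine and the amino group, but at the price of two separate clashes, chlorine against H6 and the amino group against H1, with chlorine the worse partner. It then granted some relief, since the central bond could stretch, the rings could bend apart and the amino group could tilt its hydrogen away. It gave the electron-rich quinoline little credit for conjugation in the flat form. It settled on a moderate barrier, well below that of a fully hindered biaryl.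

The potential aims to copy ωB97M-V with def2-TZVPD. We now walk the turn from one minimum to the other and write down each geometry as we go. The angle between the two ring planes is about 65° in the first minimum, 7° at the saddle and about 65° in the second minimum. The guess for the twist at the start, 62°, lay about 3° too narrow. C10-C7 is 1.49 Å in the first minimum, 1.50 Å in the transition structure and 1.49 Å in the second minimum. The angle C10-C7-C6 stays at 122° throughout.

Now we stop the ring at the top of the turn and look at who meets whom. At the transition state C5 faces C6 and C1 faces C4. The torsion angle C5-C10-C7-C4 is 172° at the saddle point. Where C5 passes C6, Cl2···H6 closes to 2.26 Å at the saddle, and where C1 passes C4, H1···H9 closes to 1.83 Å in the transition state.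

With the geometry on the board, we turn to the energy. Counting starts at the starting minimum, in gas-phase electronic energy. We write down a barrier of 16.7 kcal/mol for this turn. One initial conformer underlies the barrier. For the barrier the guess was 12.0 kcal/mol, 4.7 kcal/mol too low. The end lies at 0.0 kcal/mol against the start, which counts as level. We end the board work with one limit on all of this. The passage with C5 facing C4 was not computed.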